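Notes to self on the methyl shift in `[CH3:4][O:5][NH:7][C:1](C)=[O:6]`. Start with what the drawing shows. C1 is a carbonyl carbon carrying a methyl group, the oxygen O6 and the nitrogen N7. N7 bears one hydrogen and the oxygen O5, and O5 carries the methyl carbon C4. In the product `[CH3:4]/[O+:6]=[C:1](/C)[NH:7][O-:5]` that methyl group sits on O6, which is drawn with a positive formal charge, while O5 stays on N7 with a negative one. Written out with labels the step is `C[C:1](=[O:6])[NH:7][O:5][CH3:4]>>C/[C:1](=[O+:6]/[CH3:4])[NH:7][O-:5]`. So C4-O6 forms and C4-O5 breaks. The reacting atoms C4, O5, N7, C1 and O6 make up a ring of five atoms at the transition state.

What would one say from the structures alone? The forecaster reasoned that the migrating carbon should be bound to both oxygens at once at the top of the path. It argued that the five-membered arrangement would keep the two oxygens away from the collinear line that a backside displacement wants. The forecaster judged O6 to be a mediocre nucleophile and O5 a poor leaving group, and it thought the charge-separated product would give a poor driving force. From all this the forecaster expected a large barrier. The forecaster reasoned that a product lying above the reactant in energy should pull the transition state toward the product side, so it expected a late one. The two bond changes were expected to go together. The forecaster pictured a smooth climb to a single saddle, and it expected a direct descent to the product with nothing in between.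

Now the calculation. Conventions to fix before anything else: energies are given in electronic energy at B3LYP-D3(BJ)/def2-SVP in the gas phase, unless something else is named, and a barrier is counted from the minimum at the reactant end of the path. Also, by bond order is meant the Wiberg bond order in the IAO basis.

Follow the path from the reactant end, and keep an eye on where the methyl carbon stands between its two oxygens. At the start of the interesting stretch, 3% into the stretch of the path in which the bonds change, the electronic energy at B3LYP-D3(BJ)/def2-SVP in the gas phase stands at 21.8 kcal/mol above the minimum at the reactant end of the path; C4-O6 is 2.41 Å long (bond order 0.04), C4-O5 is 1.60 Å long (0.88).

Next thing to look at is the top of the profile, with the same two distances and bond orders for C4. There, 58% into that stretch the energy stands at 60.5 kcal/mol; C4-O6 is 2.04 Å long (bond order 0.43), C4-O5 is 2.15 Å long (0.43).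

Height of the hill: the path's own profile shows a 60.5 kcal/mol barrier in electronic energy above the minimum at the reactant end of the path at B3LYP-D3(BJ)/def2-SVP in the gas phase. A single-point check on the same geometries yields a 64.2 kcal/mol barrier in electronic energy above the minimum at the reactant end of the path at ωB97M-V/def2-TZVP//B3LYP-D3(BJ)/def2-SVP in the gas phase. Against the first of those numbers, the blind forecast of 50.0 kcal/mol for the barrier in electronic energy above the minimum at the reactant end of the path at B3LYP-D3(BJ)/def2-SVP in the gas phase lies 10.5 kcal/mol under the calculated value.

Where does the saddle sit along the stretch? The blind forecast that the transition state would be late does not hold: judged by how far the bond changes have come, the transition state is central.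

On the sequence of C4-O5 and C4-O6: the forecast that the two bonds would change together along the path is left without a verdict here.

The forecast that the path would run in one stage holds: the path runs in one stage.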